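Question: how high is the barrier of the step `[CH:6]#[N+:5][CH2-:3].CC(C)[C:4]#[CH:2]>>CC(C)[C:4]1=[CH:2][CH:6]=[N:5][CH2:3]1` at each of six levels of theory, and how far does that number differ from level to level?

Two bonds have to form, C6-C2 and C3-C4, and no bond is drawn as breaking. C6 carries a hydrogen and so does C2, the open end of the alkyne. C3 is the methylene end of the other partner, and C4 is the alkyne carbon that bears the isopropyl group. C2-C4 and N5-C6 are triple bonds on the left and are drawn as double bonds on the right. On the left, N5 bears a positive formal charge and C3 a negative one; the product is drawn with neither charge. Its five-membered ring is made up of C3, C4, C2, C6 and N5. The step drawn here, read from left to right, is a 1,3-dipolar cycloaddition of a nitrile ylide to an alkyne.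

The saddle point and the minima on both sides were optimised at B3LYP-D3(BJ)/def2-SVP, and each other level is a single point on those structures. Which way does the barrier shift on going to each other level, and by how much? What barrier and what reaction energy stand at each one?

Unless something else is named, barriers are counted from the separated molecules and given in electronic energy, in the gas phase, at B3LYP-D3(BJ)/def2-SVP. Keep the basis set and change the method alone: going from B3LYP-D3(BJ)/def2-SVP to B3LYP/def2-SVP//B3LYP-D3(BJ)/def2-SVP, in electronic energy in the gas phase, raises the barrier, counted from the separated molecules, by 5.5 kcal/mol. Now hold the method and change the basis set: going from B3LYP-D3(BJ)/def2-SVP to B3LYP-D3(BJ)/6-31G(d)//B3LYP-D3(BJ)/def2-SVP, in electronic energy in the gas phase, lowers the barrier, counted from the separated molecules, by 1.5 kcal/mol. A second basis set comes next, and going from B3LYP-D3(BJ)/def2-SVP to B3LYP-D3(BJ)/def2-TZVP//B3LYP-D3(BJ)/def2-SVP, in electronic energy in the gas phase, raises the barrier, counted from the separated molecules, by 1.5 kcal/mol. Two levels remain that differ in both method and basis set. For the first of them, going from B3LYP-D3(BJ)/def2-SVP to M06-2X/6-311+G(d,p)//B3LYP-D3(BJ)/def2-SVP, in electronic energy in the gas phase, raises the barrier, counted from the separated molecules, by 1.7 kcal/mol. For the other, going from B3LYP-D3(BJ)/def2-SVP to ωB97X-D/def2-TZVP//B3LYP-D3(BJ)/def2-SVP, in electronic energy in the gas phase, raises the barrier, counted from the separated molecules, by 3.8 kcal/mol.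

What barrier stands at each level, then? In the same order, keeping the structures of the saddle point and of the minima on both sides as B3LYP-D3(BJ)/def2-SVP gave them, the barrier in electronic energy above the separated molecules in the gas phase is 8.1 kcal/mol at B3LYP-D3(BJ)/def2-SVP, 13.6 kcal/mol at B3LYP/def2-SVP, 6.6 kcal/mol at B3LYP-D3(BJ)/6-31G(d), 9.6 kcal/mol at B3LYP-D3(BJ)/def2-TZVP, 9.8 kcal/mol at M06-2X/6-311+G(d,p) and 11.9 kcal/mol at ωB97X-D/def2-TZVP.

Now the reaction energies, again in that order of levels. The starting point is a -92.3 kcal/mol reaction energy at B3LYP-D3(BJ)/def2-SVP in the gas phase, in electronic energy, between the separate, relaxed molecules of the two sides. Next comes a -86.3 kcal/mol reaction energy at B3LYP/def2-SVP//B3LYP-D3(BJ)/def2-SVP in the gas phase, in electronic energy, between the separate, relaxed molecules of the two sides. The two changes of basis set bring a -96.1 kcal/mol reaction energy at B3LYP-D3(BJ)/6-31G(d)//B3LYP-D3(BJ)/def2-SVP in the gas phase, in electronic energy, between the separate, relaxed molecules of the two sides and a -86.7 kcal/mol reaction energy at B3LYP-D3(BJ)/def2-TZVP//B3LYP-D3(BJ)/def2-SVP in the gas phase, in electronic energy, between the separate, relaxed molecules of the two sides. The two remaining levels bring a -92.5 kcal/mol reaction energy at M06-2X/6-311+G(d,p)//B3LYP-D3(BJ)/def2-SVP in the gas phase, in electronic energy, between the separate, relaxed molecules of the two sides and a -94.8 kcal/mol reaction energy at ωB97X-D/def2-TZVP//B3LYP-D3(BJ)/def2-SVP in the gas phase, in electronic energy, between the separate, relaxed molecules of the two sides.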